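Start with what the forecaster had on the desk: the two structures, the bonds that change, the level of theory and the medium. What it lacked was every number of the calculation: no energy, no length, no bond order. Put yourself in that seat and read the reaction with me: `[H]/[C-:6]=[N+:1](O)/[C:4](N)=C/C>>C/C=[C:4](N)/[CH:6]=[N:1]/O`.

What can you read off the drawing? On the left, C6 carries a hydrogen and a negative formal charge. It is double-bonded to N1, which carries a positive formal charge and a hydroxyl group. N1 is also bonded to C4, and C4 bears an amino group and a double bond to a carbon with a methyl group. On the right, C4 is bonded to C6, N1 carries no formal charge, and the hydroxyl group still stands on N1. Two bonds change: C4-C6 forms and C4-N1 breaks. So C4 moves from N1 to C6, the neighbour of N1.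

What did the forecaster make of this? It reasoned that C4 would pass across with help from its own double bond. It expected the amino group on C4 to ease any positive character there while C4 was bonded to both N1 and C6. The forecaster argued that C6 should be a strong nucleophile and that the positive nitrogen should already have weakened C4-N1. The forecaster assumed that the bridged geometry of the shift would still exact a price. The forecaster concluded that the barrier should stay below that of an unassisted shift, and it guessed a single value for the climb.

And the look of the transition state? The forecaster expected the step to run strongly downhill toward a neutral product. It reasoned that this should pull the transition state toward the reactant side. It also reasoned that the three-atom arrangement should keep the two partial bonds alike in length. The forecaster concluded that the transition state should be central. It guessed a length for C4-C6 and another for C4-N1.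

Now turn to the calculation. How high is the pass? The level is ωB97M-V/def2-TZVP//B3LYP-D3(BJ)/def2-SVP in the gas phase and the energies are given in electronic energy, unless something else is named; a barrier is counted from the minimum at the reactant end of the path. For the step in front of you, on the geometries optimised at B3LYP-D3(BJ)/def2-SVP, the saddle point's and those of the minima on both sides, the barrier in electronic energy above the minimum at the reactant end of the path in the gas phase comes to 41.8 kcal/mol at B3LYP-D3(BJ)/def2-SVP, 41.6 kcal/mol at M06-2X/def2-TZVP and 41.2 kcal/mol at ωB97M-V/def2-TZVP. The blind forecast of 22.0 kcal/mol for the barrier in electronic energy above the minimum at the reactant end of the path at ωB97M-V/def2-TZVP//B3LYP-D3(BJ)/def2-SVP in the gas phase came out 19.2 kcal/mol too low. The whole path comes with a reaction energy of -44.0 kcal/mol in electronic energy between the minima at the two ends of the path at ωB97M-V/def2-TZVP//B3LYP-D3(BJ)/def2-SVP in the gas phase.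

Next, the geometry. Take the new bond. The optimised structures have a C4-C6 distance of 1.47 Å at the product end of the path and a C4-C6 distance of 1.86 Å at the transition state. The forecast of 1.95 Å for C4-C6 came out 0.09 Å too long, which counts as a hit. What of the bond being lost? Here the structures give a C4-N1 distance of 1.44 Å at the reactant end of the path and a C4-N1 distance of 1.61 Å at the transition state. As for the breaking bond, the forecast of 1.80 Å for C4-N1 came out 0.19 Å too long.

What motion carries the molecule over the top? The saddle point has a single imaginary frequency of 400i cm-1. Two shares describe that mode. C4-C6 makes up 83% of the stretching of the two forming and breaking bonds in the imaginary mode, and C4-N1 makes up 17% of the stretching of the two forming and breaking bonds in the imaginary mode. Seen from end to end, along the path the bonds change in one stage.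

One question remains: how far have the bonds come at the saddle point? For this you need a measure: by bond order is meant the Wiberg bond order in the IAO basis, by charge the IAO charge, at B3LYP-D3(BJ)/def2-SVP. The saddle point shows C4-C6 with a bond order of 0.42 at the transition state and C4-N1 with a bond order of 0.69. C4-C6 stands at 39% of its change in bond order, and C4-N1 stands at 29% of its change in bond order. On average the two forming and breaking bonds stand at 34% of their change in bond order, and the calculation adds a synchronicity of 0.86 at the transition state. On the place of the saddle point along the path, the blind forecast that the transition state would be central does not hold: this is an early transition state.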